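At the reactant end of the path, before any bond has started to change, the substrate is a neutral bridged lactone with two carbon-carbon double bonds. The step as drawn is `O=[C:5]1[C@H:9]2[CH:10]=[C:1](C(F)(F)F)[C@@H:2]([O:3]1)[CH:4]=[C:6]2c1ccccn1>>O=[C:5]=[O:3].FC(F)(F)[c:1]1[cH:10][cH:9][c:6](-c2ccccn2)[cH:4][cH:2]1`. As drawn, from left to right, this step is a retro-Diels-Alder loss of carbon dioxide from the bicyclic adduct of a 2-pyrone and an alkyne.

Take the reactant atom by atom. C5 is the carbonyl carbon of the lactone: it holds a doubly bonded oxygen, the ring oxygen O3 and the bridgehead carbon C9. O3 is joined on its other side to the second bridgehead, C2. Three bridges span C9 and C2. One is the lactone link through C5 and O3. Another runs through C10 and C1, which share a double bond. The third runs through C6 and C4, which also share a double bond. The two carbon bridges and the two bridgeheads make up a six-membered carbon ring of C9, C10, C1, C2, C4 and C6.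

Now the groups at and beside the reacting atoms. C9 and C2 each carry one hydrogen. C1 bears the trifluoromethyl group, and C1 is bonded directly to C2, the carbon that holds O3. C6 bears a pyridine ring, attached through the ring carbon beside its nitrogen, and C6 is bonded directly to C9, the carbon that holds C5. C10 and C4 each carry a hydrogen. Each bridgehead thus has one substituted alkene carbon beside it and one that holds hydrogen.

Two bonds break in this step: C9-C5 and C2-O3. No bond forms between atoms that were apart in the reactant. The two breaks release C5 and O3, with the carbonyl oxygen, as carbon dioxide, and O3-C5 rises to a double bond. The six-membered carbon ring stays behind and is drawn in the second product as a benzene ring. Its bonds C9-C10, C9-C6, C1-C2 and C2-C4, single in the reactant, and C10-C1 and C6-C4, double in the reactant, all become bonds of that ring. The trifluoromethyl group stays on C1 and the pyridine ring stays on C6, and these two carbons are separated by two ring atoms on either side.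

A bond's progress is the share made of its change in Wiberg bond order from end to end of the path; the energies, electronic, in the gas phase, at B3LYP-D3(BJ)/def2-SVP, count from the minimum at the reactant end of the path. The barrier comes to 14.4 kcal/mol, the reaction energy to -52.1 kcal/mol. The saddle point has C9-C5 at 1.74 Å (bond order 0.66) and C2-O3 at 1.93 Å (bond order 0.45). There the two breaking bonds have come 38% of their way on the mean; in its class, 372 steps computed alike, the median is 39% and eight of ten lie between 36% and 41%: this step lies inside that span. These steps split at their median reaction energy, -53.4 kcal/mol: the more downhill half has its saddle points at a median of 39%, the other half at 39%: within a point of each other: in this class the two halves do not part; this step is of the less downhill half. Beside two other classes computed alike, from the most downhill on, each with its median reaction energy and the median of how far the bonds have come at its saddle points: this step's class, 372 steps: -53.4 kcal/mol, 39%; a transfer of two hydrogens from formic acid to a carbonyl group, drawn as one step, 198 steps: -17.6 kcal/mol, 42%; a loss of dinitrogen from a 2,5-disubstituted tetrazole to a nitrile imine, 328 steps: +20.2 kcal/mol, 68%. Of every 100 steps of this step's class 0 have the bond in C9-C5's place further along at the saddle point, 83 the one in C2-O3's place, and in 17 the two are level or no call can be made; in this step C2-O3 is the further along. Within 3 points of the median of this step's class: there lie eight of ten or more of its steps, and so much a next step of the class has to allow for.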